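`C=[C:1](C[C:9](O)=[C:5]=[O:4])[OH:3]`

The reactant is an open carbon chain in which one methylene group links two unsaturated centres. C1 bears a terminal methylene group through a double bond and the hydroxyl group of O3, an enol arrangement. C9 bears another hydroxyl group and belongs to a ketene unit, with a double bond to C5 and a double bond from C5 to O4. The step as drawn is `C=[C:1](C[C:9](O)=[C:5]=[O:4])[OH:3]>>C=[C:1]1C[C:9]1(O)[C:5](=[O:4])[OH:3]`. A carbon-carbon bond forms, a carbon-oxygen bond forms, a carbon-oxygen bond breaks and a carbon-carbon double bond becomes a single bond: this pattern the step shares with the other members of its class, steps that start from one molecule, all from a public data set, all recomputed at one level. For the class it counts which bonds change and which of them share an atom, nothing else in the molecule; no member has more than 10 non-hydrogen atoms. In the reactant O3 is attached to C1, and in the product it is attached to C5. C1-O3 breaks and O3-C5 forms in the same step. C9-C1 forms across the methylene link, and C9-C5 drops to a single bond. At the saddle point C1, O3, C5 and C9 form a four-membered ring, and O4 lies outside it. The product is a methylenecyclopropane that carries a carboxylic acid group, and its three-membered carbon ring is new. C1 now bears the terminal methylene group and no oxygen. C9 now bears its hydroxyl group and the acid carbon C5, which holds O4 as carbonyl oxygen and O3 as hydroxyl oxygen. Measured from the minimum at the reactant end of the path, the two barriers share one level, B3LYP-D3(BJ)/def2-SVP in the gas phase, which also gave geometries and harmonic frequencies; in this class one molecule passes through the saddle point. The energy that vibrations keep at absolute zero, the zero-point energy, differs between starting point and saddle point: that difference is added to the electronic barrier. In electronic energy the barrier is 50.9 kcal/mol, with zero-point energy 49.3 kcal/mol: this step's correction comes to -1.6 kcal/mol. The class is counted over 120 steps: their median correction is -2.5 kcal/mol, and four in five of them fall between -3.4 kcal/mol and -1.7 kcal/mol; the step told here lies over that range. A margin of 0.9 kcal/mol around the electronic barrier less 2.5 kcal/mol took in at least four in five of these steps: keep it for a further step. Here: 48.4 kcal/mol with the median correction, 49.3 kcal/mol by the calculation: 0.9 kcal/mol apart, inside the margin; the margin is the longer of that range's two sides from the median, so a step beyond the end nearer the median can still lie inside it.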